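`N#CC[C:4]#[N+:5][S-:1].CO[C:8]1=[CH:7]CCC1=O>>CO[C@@:8]12C(=O)CC[C@@H:7]1[S:1][N:5]=[C:4]2CC#N`

`[CH:4]#[N+:5][S-:1].CO[C:8]1=[CH:7]CCC1=O>>CO[C@:8]12C(=O)CC[C@H:7]1[S:1][N:5]=[CH:4]2`

The two reactions shown share their class: either one, taken from left to right as drawn, is a 1,3-dipolar cycloaddition of a nitrile sulfide to an alkene.

The single change between the two structures is the group on C4: a cyanomethyl group in the cyanomethyl member, a hydrogen atom in the hydrogen member. Two molecules stand on the left-hand side of each reaction. One is the nitrile sulfide, a chain of C4, N5 and S1 with C4-N5 drawn as a triple bond, a positive formal charge on N5 and a negative one on S1. The other is a cyclopentenone with its ring double bond between C8 and C7; C8 carries a methoxy group and is bonded to the ketone carbon. The right-hand side of each reaction is one uncharged molecule with two fused five-membered rings. Two bonds stand there that the left-hand side lacks: C4-C8 and S1-C7. The ring they close runs through S1, N5, C4, C8 and C7. C4-N5 is drawn as a double bond on the right-hand side, and C8-C7 drops to a single bond. No pair of bonded atoms is parted. The changed group sits directly on C4 on both sides, an atom whose bonds change: the terminal carbon of the nitrile sulfide on the left, a ring carbon bonded to N5 and C8 on the right. In the cyanomethyl member, the methylene carbon of the group is bonded to C4, and the cyano group stands one atom further off.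

The reaction energies compared are electronic ones, for the gas phase; a difference of 1.0 kcal/mol or less is too close to call; above that, the lower reaction energy is the more negative or less positive one; the four numbers rest on the structures optimised at B3LYP-D3(BJ)/def2-SVP; one definition serves both members: right-hand side less left-hand side, taken between the separate, relaxed molecules of the two sides. Taken at M06-2X/def2-TZVP, the reaction energy is -43.6 kcal/mol in the cyanomethyl member's case and -38.0 kcal/mol in the hydrogen member's; the difference comes to 5.6 kcal/mol, and the lower value belongs to the cyanomethyl member. The reaction energies at ωB97M-V/def2-TZVP are -50.2 kcal/mol (the cyanomethyl member) and -43.7 kcal/mol (the hydrogen member), so that the cyanomethyl member lies 6.5 kcal/mol lower. The difference, the hydrogen member's reaction energy less the cyanomethyl member's, is what a formal exchange would cost or give: the hydrogen member's reaction forwards together with the cyanomethyl member's backwards. On going from M06-2X/def2-TZVP to ωB97M-V/def2-TZVP the reaction energy of the cyanomethyl member shifts by -6.6 kcal/mol, the one of the hydrogen member by -5.7 kcal/mol; the difference reads +5.6 kcal/mol at M06-2X/def2-TZVP and +6.5 kcal/mol at ωB97M-V/def2-TZVP and so changes by 0.9 kcal/mol. From 621 reactions of this class 1,131 pairs were formed and counted: a pair's difference changes by a median of 0.4 kcal/mol, against 6.0 kcal/mol for a reaction energy alone, both as sizes; in eight pairs out of ten the change is 0.8 kcal/mol or less; ranking is possible at M06-2X/def2-TZVP for 890 pairs: at ωB97M-V/def2-TZVP the ranking comes out the same in 823, opposite in none, too close to call in 67; that count includes this pair. On a further pair from this class, the difference at ωB97M-V/def2-TZVP can be put equal to the one at M06-2X/def2-TZVP, a rule that is off by 0.8 kcal/mol or less eight times out of ten; the lower member stays the lower in 823 of 890 pairs that can be ranked; the 0.4 kcal/mol of a difference compares with 6.0 kcal/mol for a reaction energy on its own: at least double; the counts compare one setting with the other and give no verdict on either level. This pair: a change of 0.9 kcal/mol in the difference, outside the 0.8 kcal/mol that covers eight pairs in ten; the cyanomethyl member stays the lower member, at M06-2X/def2-TZVP and at ωB97M-V/def2-TZVP.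

How often such an estimate holds was counted on some computed cases of the class; for further cases it may hold less often.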